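`C/[N:7]=[N+:9](\C)[N-:1]c1ccccc1.Cl[C:6]#[CH:3]>>C[N:7]1[N:9](C)[N:1](c2ccccc2)[CH:3]=[C:6]1Cl`

`C/[N:7]=[N+:9](\C)[N-:1]C(=O)C(F)(F)F.Cl[C:6]#[CH:3]>>C[N:7]1[N:9](C)[N:1](C(=O)C(F)(F)F)[CH:3]=[C:6]1Cl`

As drawn, from left to right, either reaction is a 1,3-dipolar cycloaddition of an azimine to an alkyne.

The single change between the two structures lies on N1: the phenyl member carries a phenyl ring there, bound through a ring carbon, and the trifluoroacetyl member carries a trifluoroacetyl group, bound through its carbonyl carbon. All other atoms are common to both reactions. The azimine is an open chain of three nitrogen atoms, N7, N9 and N1. N7 bears a methyl group and is drawn doubly bonded to N9; N9 bears the second methyl group and a formal positive charge; N1 bears the formal negative charge. The alkyne is chloroacetylene: C6 bears the chlorine, C3 the hydrogen. In both members two bonds form, N7-C6 and N1-C3, and no bond is drawn as breaking. N7-N9 drops to a single bond, and the triple bond C6-C3 drops to a double bond. The changed group stands directly on N1, an atom that gains a new bond. Each product is a neutral ring of five atoms, three nitrogens and two carbons, with methyl groups on N7 and N9, the phenyl or trifluoroacetyl group on N1, and the chlorine on C6.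

Both members' barriers are counted from the separated molecules; no structure is optimised anew for either level: the geometries are those of B3LYP-D3(BJ)/def2-SVP; gaps of 1.0 kcal/mol or less are left uncalled; the barriers are given in electronic energy, in the gas phase.

At B3LYP/def2-SVP the calculation gives 20.4 kcal/mol for the phenyl member and 14.7 kcal/mol for the trifluoroacetyl member: the two lie 5.7 kcal/mol apart, and the trifluoroacetyl member has the lower barrier.

At B3LYP-D3(BJ)/def2-SVP the barrier is 11.4 kcal/mol for the phenyl member and 6.3 kcal/mol for the trifluoroacetyl member, a gap of 5.1 kcal/mol with the trifluoroacetyl member as the lower.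

The phenyl member's barrier moves by -9.0 kcal/mol from B3LYP/def2-SVP to B3LYP-D3(BJ)/def2-SVP, the trifluoroacetyl member's by -8.4 kcal/mol; the gap between the two, counted as the trifluoroacetyl member's barrier less the phenyl member's, changes from -5.7 kcal/mol to -5.1 kcal/mol, by 0.6 kcal/mol.

Among 354 counted pairs that 297 reactions of the class form, the median size of a barrier's move is 8.6 kcal/mol, that of a gap's move 0.4 kcal/mol; 0.8 kcal/mol or less is the move of eight gaps in ten; of the 214 pairs with a called gap at B3LYP/def2-SVP the order is the same at B3LYP-D3(BJ)/def2-SVP for 196, the other way round for 2 and too close to call for 16; this pair is among those counted.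

If a further pair of this class is in question, carry the gap over from B3LYP/def2-SVP to B3LYP-D3(BJ)/def2-SVP unchanged and allow 0.8 kcal/mol, which covers eight cases of ten; a single barrier is another matter: its median move, 8.6 kcal/mol, is at least twice the gap's, 0.4 kcal/mol; how true either level is lies outside these numbers.

With 0.6 kcal/mol, the move of this pair's gap lies within the allowance of 0.8 kcal/mol; the order of the two holds, with the trifluoroacetyl member the lower at B3LYP/def2-SVP as at B3LYP-D3(BJ)/def2-SVP.

How often such an estimate holds was counted on some computed cases of the class; for further cases it may hold less often.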